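In the diene `[CH2:4]=[CH:1][C:7](=[CH2:5])C` a methyl group sits on C7, the inner carbon joined to the methylene end C5, while C1 carries only hydrogen and is joined to the other methylene end, C4. In the quinone `O=C1[CH:8]=[CH:2]C(=O)C(F)=C1` the reacting pair C2 and C8 is the ring double bond that bears two hydrogens. Each of these two carbons stands next to a carbonyl group, and the carbonyl group beside C2 is the one that also adjoins the carbon bearing fluorine. As drawn, C4-C8 forms and C5-C2 forms. C4-C1, C7-C5 and C8-C2 each drop to a single bond, and C1-C7 rises to a double bond. At the saddle point the reacting atoms form a ring of six, in the exo arrangement. The product is `CC1=CC[C@H]2C(=O)C=C(F)C(=O)[C@H]2C1`. How high is the barrier of this one saddle point, and how does the answer depend on the kind of energy and on the zero of the count? A convention comes before any value: unless something else is named, an energy here is an electronic energy at ωB97M-V/def2-TZVP on geometries from B3LYP-D3(BJ)/def2-SVP in the gas phase, and a barrier is counted from the separated molecules. Under that convention the computed climb is a barrier of 16.0 kcal/mol in electronic energy above the separated molecules at ωB97M-V/def2-TZVP//B3LYP-D3(BJ)/def2-SVP in the gas phase. Zero-point energy is the vibrational energy that a molecule keeps even in its lowest vibrational state. With this term included, the calculation finds a barrier of 17.3 kcal/mol in electronic energy with zero-point energy above the separated molecules at ωB97M-V/def2-TZVP//B3LYP-D3(BJ)/def2-SVP in the gas phase. The next kind of energy is the enthalpy, and here going from electronic energy to enthalpy at B3LYP-D3(BJ)/def2-SVP in the gas phase moves the barrier, counted from the separated molecules, by 0.8 kcal/mol, which counts as about the same. What does the step to free energy do? In the harmonic treatment, going from electronic energy to free energy (harmonic, 1 atm) at B3LYP-D3(BJ)/def2-SVP in the gas phase raises the barrier, counted from the separated molecules, by 14.1 kcal/mol. With the low modes handled after Grimme, the same saddle point shows a barrier of 30.8 kcal/mol in free energy (low modes after Grimme, 1 atm) above the separated molecules at ωB97M-V/def2-TZVP//B3LYP-D3(BJ)/def2-SVP in the gas phase. Changing the standard state then yields a barrier of 29.0 kcal/mol in free energy (low modes after Grimme, 1 M) above the separated molecules at ωB97M-V/def2-TZVP//B3LYP-D3(BJ)/def2-SVP in the gas phase. There remains the starting point of the count. The two partners form a complex on the way to the saddle point, and this complex is a second zero. Taken from it, the computed value is a barrier of 19.4 kcal/mol in electronic energy above the complex of the two partners at ωB97M-V/def2-TZVP//B3LYP-D3(BJ)/def2-SVP in the gas phase. In the free energy with the low modes after Grimme, the optimised structures lead to a barrier of 21.4 kcal/mol in free energy (low modes after Grimme, 1 atm) above the complex of the two partners at ωB97M-V/def2-TZVP//B3LYP-D3(BJ)/def2-SVP in the gas phase. How far apart do the two zeros lie on the surface of the geometry optimisation itself? There, counted from the complex of the two partners the barrier in electronic energy at B3LYP-D3(BJ)/def2-SVP in the gas phase is 5.9 kcal/mol higher than counted from the separated molecules. One caution: in a basis of this size each partner borrows the other's basis functions once the two are close, which lowers the complex and the transition state by a few kcal/mol against the separated molecules (basis-set superposition).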